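Read from left to right, the drawing is `F[B-:8](F)([CH2:5][CH:9]=[CH2:4])[N+:1](Cc1ccccc1)=[CH2:6]>>F[B:8](F)[N:1](Cc1ccccc1)[CH2:6][CH2:4][CH:9]=[CH2:5]`. In the reactant, B8 carries two fluorine atoms and an allyl group bonded through C5, and B8 is also bonded to N1. N1 bears a benzyl group and is joined by a double bond to C6, a methylene end. The far end of the allyl group, C4, is joined to C9 by a double bond. Formal charges stand on B8, negative, and on N1, positive, in the reactant alone. In the product, N1 carries the benzyl group, the boron atom B8 with its two fluorine atoms, and C6, which is now joined to C4, while C5 has become the methylene end of a double bond to C9.

As drawn, from left to right, this step is a transfer of the allyl group from boron to the imine carbon within the adduct of an allylborane with an imine, over a ring of six, giving an aminoborane.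

Two bonds carry this change: C4-C6 forms and C5-B8 breaks. The drawing also asks for more: C9-C5 rises to a double bond, while C4-C9 and N1-C6 each drop to a single bond. For what comes next, bond orders are Wiberg bond orders in the IAO basis and charges are IAO charges, at B3LYP-D3(BJ)/def2-SVP. How far has each of the two main bonds come at the saddle point? Do they move in one sweep or one at a time? What happens to the charge at C6 and C5? How high is the climb, and where does the step end?

At the saddle point, the reacting atoms form a ring of six, in a boat. The structure has a single imaginary frequency of 426i cm-1. For the forming bond, the optimised structures have C4-C6 at 2.14 Å at the transition state and C4-C6 at 1.54 Å at the product end of the path. For the breaking bond, they have C5-B8 at 1.63 Å at the reactant end of the path and C5-B8 at 1.88 Å at the transition state. In bond order, C4-C6 has covered 42% of the way to its product bond order, and C5-B8 has covered 36% of the way to its product bond order. The two forming and breaking bonds have made 39% of their change in bond order on average, and the transition state is early.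

The other ring bonds carry a bond order of 1.34 for C9-C5 at the transition state, a bond order of 1.48 for C4-C9 and a bond order of 1.41 for N1-C6. The bond between boron and nitrogen, drawn single on both sides, shows a bond order of 0.88 for B8-N1.

As for timing, along the path C4-C6 and C5-B8 change together. Over the whole path, along the path the bonds change in one stage.

Charge at the methylene end that is bonded in this step comes as a charge of -0.06 e on C6 at the reactant end of the path and a charge of -0.10 e on C6 at the transition state. At the carbon leaving boron, the pair is a charge of -0.42 e on C5 at the reactant end of the path and a charge of -0.39 e on C5 at the transition state.

Now to the energy: energies are given in electronic energy at ωB97M-V/def2-TZVP//B3LYP-D3(BJ)/def2-SVP in the gas phase and a barrier is counted from the reactant at its lowest located minimum, unless something else is named. The calculation gives a 17.0 kcal/mol barrier above the reactant at its lowest located minimum, in electronic energy at ωB97M-V/def2-TZVP//B3LYP-D3(BJ)/def2-SVP in the gas phase. The step closes with a reaction energy of -23.5 kcal/mol between the reactant and the product, each at its lowest located minimum, in electronic energy at ωB97M-V/def2-TZVP//B3LYP-D3(BJ)/def2-SVP in the gas phase.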